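As drawn, `c1cc(/[CH:5]=[CH:2]\[CH2:1][O:4][CH:7]=[CH2:3])ccn1` is an allyl vinyl ether. The allylic carbon C1 is bound to O4, and O4 carries the vinyl group made of C7 and C3. At the other end of the allyl unit, C5 bears a pyridyl ring, joined through the ring carbon opposite the nitrogen, and the alkene between C2 and C5 is drawn cis. On the way to `c1cc([C@H:5]([CH2:3][CH:7]=[O:4])[CH:2]=[CH2:1])ccn1`, C3-C5 forms and O4-C1 breaks. In the same step C7-O4 rises to a double bond, C1-C2 rises to a double bond, C3-C7 drops to a single bond and C2-C5 drops to a single bond. The reacting atoms form a ring of six atoms at the transition state, and its shape here is a boat.

The forecaster reasoned that the pyridyl group on C5 should stabilise the delocalised array and so bring the barrier down somewhat. It thought that the cis alkene would make the boat less disfavoured than usual. Eclipsing and poorer overlap were still expected to cost the boat something against a chair. For the reaction energy, the forecaster argued that the trade of bonds, ending in a carbonyl group, should be strongly favourable, and that the loss of conjugation between ring and alkene would take back a small part.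

A convention comes before any energy: the level is ωB97M-V/def2-TZVP//B3LYP-D3(BJ)/def2-SVP in the gas phase and the energies are given in electronic energy, unless something else is named; a barrier is counted from the reactant at its lowest located minimum. For this saddle point the calculation finds a barrier of 40.8 kcal/mol in electronic energy above the reactant at its lowest located minimum at ωB97M-V/def2-TZVP//B3LYP-D3(BJ)/def2-SVP in the gas phase. On the height of the climb, the blind forecast of 29.0 kcal/mol for the barrier in electronic energy above the reactant at its lowest located minimum at ωB97M-V/def2-TZVP//B3LYP-D3(BJ)/def2-SVP in the gas phase lies 11.8 kcal/mol under the calculated value. The blind forecast of -17.0 kcal/mol for the reaction energy in electronic energy between the separate, relaxed molecules of the two sides at ωB97M-V/def2-TZVP//B3LYP-D3(BJ)/def2-SVP in the gas phase lies 1.1 kcal/mol under the calculated value and counts as a hit.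

The same saddle point can be quoted in other kinds of energy. With vibrations at their ground level included, going from electronic energy to electronic energy with zero-point energy at B3LYP-D3(BJ)/def2-SVP in the gas phase lowers the barrier, counted from the reactant at its lowest located minimum, by 2.1 kcal/mol. The enthalpy of activation is the difference in heat content between the saddle point and the reactant, thermal terms included. For this kind, going from electronic energy to enthalpy at B3LYP-D3(BJ)/def2-SVP in the gas phase lowers the barrier, counted from the reactant at its lowest located minimum, by 2.3 kcal/mol. The harmonic treatment then yields a barrier of 39.4 kcal/mol in free energy (harmonic, 1 atm) above the reactant at its lowest located minimum at ωB97M-V/def2-TZVP//B3LYP-D3(BJ)/def2-SVP in the gas phase. Treating the low modes after Grimme leads to a barrier of 39.1 kcal/mol in free energy (low modes after Grimme, 1 atm) above the reactant at its lowest located minimum at ωB97M-V/def2-TZVP//B3LYP-D3(BJ)/def2-SVP in the gas phase, and the other standard state leaves a barrier of 39.1 kcal/mol in free energy (low modes after Grimme, 1 M) above the reactant at its lowest located minimum at ωB97M-V/def2-TZVP//B3LYP-D3(BJ)/def2-SVP in the gas phase.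

The starting point of the count is a further choice. Counted from where the path itself ends on the reactant side, the optimised structures give a barrier of 40.5 kcal/mol in electronic energy above the minimum at the reactant end of the path at ωB97M-V/def2-TZVP//B3LYP-D3(BJ)/def2-SVP in the gas phase.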